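At the reactant end of the path, before any bond has started to change, the two partners are intact molecules, and the step that joins them is drawn as `C[C:8](=[O:2])[CH:1]=[C:7]=[O:10].C1C[C:6](=[O:4])C1>>C[C:8]1=[CH:1][C:7](=[O:10])[O:4][C:6]2(CCC2)[O:2]1`. As drawn, from left to right, this step is a [4+2] cycloaddition of an alpha-oxoketene with a carbonyl compound to a 1,3-dioxin-4-one.

The alpha-oxoketene `C[C:8](=[O:2])[CH:1]=[C:7]=[O:10]` is an open chain. A methyl group stands on C8, and C8 carries the carbonyl oxygen O2 through a double bond. C1 bears one hydrogen and stands between C8 and C7. C7 is double-bonded to C1 and to O10, and it carries no hydrogen. The carbonyl compound `C1C[C:6](=[O:4])C1` is cyclobutanone, a ring of four carbon atoms in which C6 is one member and carries O4 through a double bond. The two ring neighbours of C6 are methylene groups, and O4 bears nothing beyond C6.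

Four atoms of the alpha-oxoketene, O2, C8, C1 and C7, and two of the carbonyl compound, C6 and O4, make up the new ring. Two bonds form. O2-C6 is a new bond from the carbonyl oxygen of the alpha-oxoketene to the carbonyl carbon of cyclobutanone. C7-O4 is a new bond from the ketene carbon to the oxygen of cyclobutanone. No atom is lost: every atom of the two partners is found again in `C[C:8]1=[CH:1][C:7](=[O:10])[O:4][C:6]2(CCC2)[O:2]1`. Within the chain, O2-C8 drops to a single bond and C1-C7 drops to a single bond, while C8-C1 rises to a double bond. In the ketone part, C6-O4 drops to a single bond.

The product ring runs through C8, C1, C7, O4, C6 and O2 and has six atoms. C8 keeps its methyl group and C1 keeps its hydrogen, and these two carbons are now the doubly bonded pair of the ring. C7 keeps O10 as a carbonyl oxygen, as drawn, and now bears O4 as well. C6 carries the ring oxygens O2 and O4, stays a member of the four-membered ring, and is the one atom shared by the two rings of the product.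

Energies are electronic, at B3LYP-D3(BJ)/def2-SVP in the gas phase, counted from the complex of the two partners; how far a bond has come means the share made of its change in Wiberg bond order between the path's two ends. The barrier comes to 6.2 kcal/mol, the reaction energy to -21.6 kcal/mol. At the saddle point O2-C6 measures 2.22 Å (bond order 0.15) and C7-O4 measures 1.92 Å (bond order 0.31). On the mean the two forming bonds have come 24% of their way at the saddle point; the 136 steps of its class computed alike show a median of 24%, eight of ten between 19% and 32%: this step lies inside that span. Of these steps the half with a reaction energy of -22.6 kcal/mol or under has its saddle points at a median of 22%, the other half at 27%: in this class the bonds have come less far at the saddle points of the more downhill steps; this step is of the less downhill half. Three classes computed alike, in the order of their median reaction energies, each with that median and with the median of how far the bonds have come at its saddle points: 180 steps of the kind a hydride shift from boron to carbon in the Lewis adduct of a borane and a carbonyl compound: -37.6 kcal/mol, 11%; this step's own class, 136 steps: -22.6 kcal/mol, 24%; 494 steps of the kind a retro-hetero-Diels-Alder loss of carbon dioxide from a 3,6-dihydro-2-pyranone to a diene: -0.4 kcal/mol, 53%. On a next step of this step's class allow for 8 points to either side of the class's median: eight of ten or more of its steps lie within that; less far the more downhill that next step is.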